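`O=[S:8]1(=O)[CH2:7][C:9](c2cccnc2)=[C:1](C(F)(F)F)[CH2:6]1`

Which bonds are made and broken at C6, C7 and S8 in `O=[S:8]1(=O)[CH2:7][C:9](c2cccnc2)=[C:1](C(F)(F)F)[CH2:6]1>>O=[S:8]=O.FC(F)(F)[C:1]([C:9](c1cccnc1)=[CH2:7])=[CH2:6]`?

The step drawn here, read from left to right, is a cheletropic loss of sulfur dioxide from a 3-sulfolene to a diene.

The bonds to break are C7-S8 and C6-S8. No two atoms that stand apart on the left are joined on the right, and the remaining changes lie along the carbon chain C7, C9, C1, C6.

What does the left side hold? One molecule, `O=[S:8]1(=O)[CH2:7][C:9](c2cccnc2)=[C:1](C(F)(F)F)[CH2:6]1`: a five-membered ring closed by S8, C7, C9, C1 and C6. S8 bears two doubly bonded oxygen atoms. C7 and C6 are methylene carbons, each with two hydrogens, and each stands between S8 and an alkene carbon of the ring: C7 next to C9, C6 next to C1. C9 and C1 share the ring double bond.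

What sits on those two alkene carbons? C9 carries a pyridine ring, attached through a carbon one atom removed from the ring nitrogen. C1 carries a trifluoromethyl group. Neither C9 nor C1 bears a hydrogen.

What does the right side hold? Two separate molecules. One is `O=[S:8]=O`, sulfur dioxide, in which S8 is bonded to two oxygen atoms and to no carbon. The other is the diene `[CH2:7]=[C:9]([C:1](=[CH2:6])C(F)(F)F)c1cccnc1`, an open chain whose two ends are C7 and C6.

How do the bonds of that chain differ from those of the ring? C7-C9 rises to a double bond. C1-C6 rises to a double bond. C9-C1 drops to a single bond.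

Each reaction energy is taken between the separate, relaxed molecules of the two sides; electronic energies in the gas phase are used throughout; one set of geometries, optimised at B3LYP-D3(BJ)/def2-SVP, serves both levels.

The reaction energy of this step is 14.9 kcal/mol at M06-2X/def2-TZVP, 16.1 kcal/mol at ωB97M-V/def2-TZVP: a shift of +1.2 kcal/mol.

For this class (493 counted steps), the median shift is +0.8 kcal/mol, with eight of ten between +0.4 kcal/mol and +1.5 kcal/mol; this step, one of those counted, lies inside that span.

With a further step of this class in hand, add 0.8 kcal/mol to its reaction energy at M06-2X/def2-TZVP to estimate the one at ωB97M-V/def2-TZVP, allowing 0.7 kcal/mol, as far as that span reaches from the median; the margin tells how well the one level can stand in for the other in this class, not how accurate either is.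

On this step: 14.9 kcal/mol plus 0.8 kcal/mol gives 15.7 kcal/mol; at ωB97M-V/def2-TZVP the calculation gives 16.1 kcal/mol; 0.4 kcal/mol apart, inside the margin.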